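`C[N:8]=[N+:2]=[N-:6].C[C:5]#[C:4]c1cccnc1>>C[n:8]1[n:2][n:6][c:4](-c2cccnc2)[c:5]1C`

`C=C[N:8]=[N+:2]=[N-:6].C[C:5]#[C:4]c1cccnc1>>C=C[n:8]1[n:2][n:6][c:4](-c2cccnc2)[c:5]1C`

The two reactions shown share their class: either one, taken from left to right as drawn, is a 1,3-dipolar cycloaddition of an azide to an alkyne.

The alkyne is the same in the methyl member and the vinyl member: of the triply bonded carbons, C4 carries a pyridine ring, joined through the ring carbon one atom removed from the ring nitrogen, and C5 carries a methyl group. It stands on the left-hand side of each reaction beside an azide, a chain N8, N2, N6 with a formal positive charge on N2 and a formal negative charge on N6. On the right-hand side of each stands one molecule, a triazole whose five-membered ring runs N8, N2, N6, C4, C5. That ring holds two bonds absent from the left-hand side: N8-C5 and N6-C4 form. No pair of atoms bonded on the left-hand side is parted on the right-hand side; C5-C4, N8-N2 and N2-N6 stand as ring bonds in place of the alkyne's triple bond and the azide's two double bonds, and the formal charges are gone. The one group changed is the substituent on N8, a methyl group in the methyl member and a vinyl group in the vinyl member. On each side it is bonded directly to N8, an atom whose bonds change: on the left-hand side at the end of the azide chain, on the right-hand side on the ring nitrogen that is bonded to C5.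

Lower means further towards the negative; at 1.0 kcal/mol or less apart, two reaction energies are too close to call; a reaction energy is, for both members, the difference between the separate, relaxed molecules of the two sides, left-hand side subtracted from right-hand side; the reaction energies compared are electronic ones, for the gas phase; the four numbers rest on the structures optimised at B3LYP-D3(BJ)/def2-SVP.

For the reaction energy at B3LYP/def2-SVP the calculation returns -66.3 kcal/mol for the methyl member and -62.1 kcal/mol for the vinyl member: a difference of 4.2 kcal/mol, and the methyl member lies lower.

Taken at B3LYP-D3(BJ)/def2-SVP, the reaction energy is -73.7 kcal/mol in the methyl member's case and -69.6 kcal/mol in the vinyl member's: a difference of 4.1 kcal/mol, and the methyl member lies lower.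

The vinyl member's reaction energy less the methyl member's equals the energy of an exchange on paper, in which the vinyl member's reaction runs forwards and the methyl member's backwards.

Putting B3LYP-D3(BJ)/def2-SVP in place of B3LYP/def2-SVP shifts the methyl member's reaction energy by -7.4 kcal/mol and the vinyl member's by -7.5 kcal/mol; the difference was +4.2 kcal/mol and becomes +4.1 kcal/mol: a change of 0.1 kcal/mol.

For 420 pairs from 327 reactions of the class, a reaction energy shifts by 6.4 kcal/mol in the median, a difference by 0.5 kcal/mol (sizes only); eight in ten differences change by 1.0 kcal/mol at most; for the 267 pairs that can be ranked at B3LYP/def2-SVP, the ranking at B3LYP-D3(BJ)/def2-SVP is the same in 229, reversed in 3 and too close to call in 35; this pair was itself counted.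

For a pair of the class that was not counted, no correction is applied: the difference at B3LYP/def2-SVP is taken over at B3LYP-D3(BJ)/def2-SVP, and eight times out of ten that misses by 1.0 kcal/mol or less; in 229 of the 267 ranked pairs the lower member stays the same; one reaction energy alone shifts by 6.4 kcal/mol in the median, at least double the 0.5 kcal/mol of a difference; what is measured is the change of level, not the error of either level.

The rule, applied to this pair, misses by 0.1 kcal/mol, within the 1.0 kcal/mol allowed; and the methyl member keeps the lower reaction energy from B3LYP/def2-SVP to B3LYP-D3(BJ)/def2-SVP.

How often such an estimate holds was counted on some computed cases of the class; for further cases it may hold less often.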